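Let us draw the step on the board and read the bonds off it, the ones to be made and the ones to be broken: `CC(=O)N(C)[C:2]1=[CH:1][CH:8]=[CH:5][C:4](C)(C)[S:9]1>>CC(=O)N(C)[C:2](/[CH:1]=[CH:8]\[CH:5]=[C:4](C)C)=[S:9]`. The reactant is a six-membered ring that holds one sulfur atom. C4 carries two methyl groups, and C2 carries the amide nitrogen with its methyl and acetyl groups. Now the bonds. S9-C4 breaks, and we find no pair of atoms that gets joined anew. What remains is a reshuffling along the chain of atoms that stay connected. S9-C2 rises to a double bond. C4-C5 rises to a double bond as well, and so does C8-C1. C5-C8 drops to a single bond, and C1-C2 drops to a single bond.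

The step drawn here, read from left to right, is a six-electron ring opening of a 2H-thiopyran, in which the bond from sulfur to the saturated ring carbon breaks, to an open-chain thiocarbonyl compound with a cis middle double bond.

We have three questions on the board. How high is the saddle point of this step? From which point do we count it? And how far does the number move when we keep the geometries and change the level?

Energies are given in electronic energy at ωB97M-V/def2-TZVP//B3LYP-D3(BJ)/def2-SVP in the gas phase, unless something else is named, and a barrier is counted from the reactant at its lowest located minimum. For the height of the saddle point, the calculation has a 33.5 kcal/mol barrier at ωB97M-V/def2-TZVP//B3LYP-D3(BJ)/def2-SVP in the gas phase, in electronic energy, above the reactant at its lowest located minimum.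

Now the starting point of the count. The minimum at the reactant end of the path is a starting point of its own. Counting from there, we write down a 30.8 kcal/mol barrier at ωB97M-V/def2-TZVP//B3LYP-D3(BJ)/def2-SVP in the gas phase, in electronic energy, above the minimum at the reactant end of the path.

Next we hold the structures fixed and turn to the level of theory. On the geometries optimised at B3LYP-D3(BJ)/def2-SVP, the saddle point's and those of the minima on both sides, the barrier in electronic energy above the reactant at its lowest located minimum in the gas phase comes to 26.3 kcal/mol at B3LYP-D3(BJ)/def2-SVP, 30.1 kcal/mol at PBE0-D3(BJ)/def2-TZVP, 33.0 kcal/mol at ωB97X-D/def2-TZVP and 33.5 kcal/mol at ωB97M-V/def2-TZVP. We take the level of the geometries as our reference and go through the shifts one at a time. From B3LYP-D3(BJ)/def2-SVP to PBE0-D3(BJ)/def2-TZVP//B3LYP-D3(BJ)/def2-SVP the barrier, counted from the reactant at its lowest located minimum, rises by 3.8 kcal/mol; both barriers are in electronic energy in the gas phase. From B3LYP-D3(BJ)/def2-SVP to ωB97X-D/def2-TZVP//B3LYP-D3(BJ)/def2-SVP the barrier, counted from the reactant at its lowest located minimum, rises by 6.7 kcal/mol; both barriers are in electronic energy in the gas phase.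

That leaves the far end of the path, the open-chain thiocarbonyl compound. The step carries a reaction energy of 14.3 kcal/mol at ωB97M-V/def2-TZVP//B3LYP-D3(BJ)/def2-SVP in the gas phase, in electronic energy, between the minima at the two ends of the path. The board also shows a reaction energy of 8.7 kcal/mol at B3LYP-D3(BJ)/def2-SVP in the gas phase, in electronic energy, between the minima at the two ends of the path.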